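`CC(O[CH:6]=[O:1])C(N)=O.[H][H]`

Which of the bonds C6-Ha, O1-Hb and Hb-Ha have to be made and which broken in `CC(O[CH:6]=[O:1])C(N)=O.[H][H]>>CC(O[CH2:6][OH:1])C(N)=O`? This step is classed by the bonds that change in it: a carbon-hydrogen bond forms, a hydrogen-oxygen bond forms, a hydrogen-hydrogen bond breaks and a carbon-oxygen double bond becomes a single bond; the other members are steps that start from two molecules, taken from a public data set and computed anew, that share this pattern. The sorting looks at the changing bonds and at which of them share an atom, at nothing beyond in the molecules; the members hold up to 9 non-hydrogen atoms.

What are the two molecules? One is a formate ester: C6 carries one hydrogen, a double bond to O1 and a single bond to the ester oxygen. That oxygen is joined to a carbon bearing a methyl group, a hydrogen and a primary amide group. The other molecule is molecular hydrogen, the two atoms Hb and Ha joined by one bond.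

Where does each hydrogen go? C6-Ha forms at the carbon of the carbonyl group, O1-Hb forms at its oxygen, Hb-Ha breaks and C6-O1 drops to a single bond.

What do the reacting atoms make at the saddle point? There C6, O1, Hb and Ha form a ring of four atoms.

What is new in the product `CC(O[CH2:6][OH:1])C(N)=O`? C6 is now a methylene carbon, bearing Ha beside its original hydrogen, and O1 is a hydroxyl oxygen bearing Hb.

Electronic energies in the gas phase, barriers from the separated molecules; both levels on geometries from B3LYP-D3(BJ)/def2-SVP. 67.2 kcal/mol at B3LYP-D3(BJ)/def2-SVP, 69.6 kcal/mol at ωB97M-V/def2-TZVP: this step's barrier moves by +2.4 kcal/mol between the two. Of its class 44 steps are computed alike: for them that move has a median of +2.1 kcal/mol, and eight of ten lie between +0.9 kcal/mol and +3.1 kcal/mol: this step lies inside that span. For a next step of this class computed alike, add the class's median to its barrier at B3LYP-D3(BJ)/def2-SVP and allow 1.2 kcal/mol either way for the barrier at ωB97M-V/def2-TZVP: eight of ten or more of the counted steps lay inside. This step's own barriers, 67.2 kcal/mol at B3LYP-D3(BJ)/def2-SVP and 69.6 kcal/mol at ωB97M-V/def2-TZVP, differ by 2.4 kcal/mol; once the median is added the distance is 0.3 kcal/mol (the sum: 69.3 kcal/mol): within the allowance. This step is one of the 44 steps counted.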